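The ring of five reacting atoms at the saddle point of `C[C:1](=O)[CH:3](C)[NH:2][NH:8]C>>C/[N:8]=[NH+:2]/[CH-:3]C.C[CH:1]=O` holds C1, C3, N2, N8 and H8. The class of this step gathers steps that start from one molecule, drawn from a public data set and recomputed at one level, in each of which, as here, a carbon-hydrogen bond forms, a carbon-carbon bond breaks, a hydrogen-nitrogen bond breaks and a nitrogen-nitrogen single bond becomes a double bond. For the class it counts which bonds change and which of them share an atom, nothing else in the molecule; no member has more than 10 non-hydrogen atoms.

What do you start from? One open-chain molecule, a ketone that carries a hydrazine chain on the carbon beside its carbonyl group. C1 is the carbonyl carbon, and it bears a methyl group as well as its oxygen. C3, bonded to C1, bears a methyl group, one hydrogen and N2. N2 bears one hydrogen and is bonded to N8, and N8 bears a methyl group and H8.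

Which bonds change? N8-H8 breaks and C1-H8 forms. C3-C1 breaks, which parts the molecule into two fragments. N2-N8 rises to a double bond.

What do you end with? Two molecules. One is acetaldehyde, in which C1 now bears the former H8. The other is a neutral chain with two formal charges: its new double bond joins N2 to N8, N2 bears the positive charge, and C3 bears the negative one.

The two barriers told here count from the minimum at the reactant end of the path; in this class one molecule passes through the saddle point; all at B3LYP-D3(BJ)/def2-SVP in the gas phase, the geometries and harmonic frequencies too. To the electronic barrier is added the change in zero-point energy, the energy that a molecule's vibrations keep even at absolute zero. A correction of -4.7 kcal/mol leads from this step's barrier of 55.6 kcal/mol in electronic energy to 50.9 kcal/mol with zero-point energy. -5.3 kcal/mol is the median correction over 51 of the class's steps, and -6.0 kcal/mol to -4.7 kcal/mol holds four in five of them; the step told here lies at the upper end of that range. With 5.3 kcal/mol taken off, the electronic barrier met the barrier with zero-point energy within 0.7 kcal/mol in at least four of five counted steps; the same serves for a further step of the class. Here: 50.3 kcal/mol with the median correction, 50.9 kcal/mol by the calculation: 0.6 kcal/mol apart, inside the margin.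

How often such an estimate holds was counted on some computed cases of the class; for further cases it may hold less often.

On the same geometries the more reliable ωB97M-V/def2-TZVP gives this step an electronic barrier of 64.9 kcal/mol.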